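One ketene, `C[C:9](Cl)=[C:2]=O`, carries a methyl group and a chlorine atom on its terminal carbon C9, and C9 is doubly bonded to the central ketene carbon C2, which holds that molecule's oxygen. The other ketene, `BrC=[C:8]=[O:6]`, carries a bromine atom and a hydrogen on its terminal carbon; that carbon is doubly bonded to C8, and C8 is doubly bonded to O6. The atoms that meet therefore have different places in their two molecules. C9 is the substituted terminal carbon of one ketene and C8 the central carbon of the other, while C2 is a central carbon and O6 a terminal oxygen.

The product, `C[C@:9]1(Cl)[C:2](=O)[O:6]/[C:8]1=C/Br`, contains a four-membered ring with one oxygen in it. That ring runs C9, C2, O6, C8 and back to C9. C9 keeps its methyl group and its chlorine atom. C2 keeps its oxygen as the carbonyl group of the ring. C8 stays doubly bonded to the carbon that bears bromine, and this carbon stands outside the ring. Two bonds form, C9-C8 and C2-O6. C9-C2 drops to a single bond, and C8-O6 drops to a single bond.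

The step drawn here, read from left to right, is a [2+2] cycloaddition of two ketenes to a 4-alkylidene beta-lactone (the diketene type).

The changes can be followed through lengths and bond orders, and bond orders are Wiberg bond orders in the IAO basis. Several matters stay open. Where on the path does the transition state lie? How high is the barrier? Do the two new bonds change together or one after the other? What energy separates the two ends of the path?

Unless something else is named, an energy here is an electronic energy at B3LYP-D3(BJ)/def2-SVP in the gas phase, and a barrier is counted from the complex of the two partners.

The place to look is the pair of distances that the new ring needs, the one between C9 and C8 and the one between C2 and O6. In the calculation, at 3% of the stretch of the path in which the bonds change the electronic energy at B3LYP-D3(BJ)/def2-SVP in the gas phase is 12.7 kcal/mol above the complex of the two partners, with C9-C8 at 2.45 Å (bond order 0.10), C2-O6 at 2.59 Å (0.02).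

The next place to look is the saddle point of the path. On the computed path, the transition state lies at 33% of the stretch of the path in which the bonds change. Judged by how far the bond changes have come, the transition state is early.

How high does that saddle point stand? For its height the calculation gives a barrier in electronic energy above the complex of the two partners at B3LYP-D3(BJ)/def2-SVP in the gas phase that comes to 20.8 kcal/mol. Beside it stands a barrier in electronic energy above the complex of the two partners at ωB97M-V/def2-TZVP//B3LYP-D3(BJ)/def2-SVP in the gas phase that comes to 21.6 kcal/mol.

Now the two new bonds, side by side. Along the path the bonds change in one stage. Along the path C2-O6 lags behind C9-C8. Along the computed stretch, C9-C8 is half changed at 36% of the stretch of the path in which the bonds change, and C2-O6 is half changed at 65% of that stretch.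

What remains is to read the same two distances near the close of the stretch, where the four ring atoms are the ones to watch. In the same calculation, at 97% of the stretch of the path in which the bonds change the electronic energy at B3LYP-D3(BJ)/def2-SVP in the gas phase is 17.4 kcal/mol below the complex of the two partners, with C9-C8 at 1.53 Å (bond order 0.94), C2-O6 at 1.43 Å (0.91). At 97% of that stretch the path is not yet at its end: the energy there lies 15.4 kcal/mol above the minimum at the product end of the path. The calculation closes with a reaction energy in electronic energy between the minima at the two ends of the path at B3LYP-D3(BJ)/def2-SVP in the gas phase that comes to -32.8 kcal/mol.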